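`CCC[C:6]#[N+:2][S-:5].C[CH:7]=[CH2:8]`

The bonds to be made and broken among C6, N2, S5, C7 and C8 are read from the reaction as drawn: `CCC[C:6]#[N+:2][S-:5].C[CH:7]=[CH2:8]>>CCC[C:6]1=[N:2][S:5][CH2:8][C@@H:7]1C`. As drawn, from left to right, this step is a 1,3-dipolar cycloaddition of a nitrile sulfide to an alkene. On the left stand two molecules. In the nitrile sulfide `CCC[C:6]#[N+:2][S-:5]`, C6 carries a propyl group and is triple-bonded to N2, which bears a formal positive charge; N2 is bonded to S5, which bears a formal negative charge. The alkene `[CH2:8]=[CH:7]C` is propene: C7 carries a methyl group and is double-bonded to the methylene end, C8. On the right stands one molecule, `CCC[C:6]1=[N:2][S:5][CH2:8][C@@H:7]1C`, a neutral five-membered ring of C6, N2, S5, C8 and C7. New in it are C6-C7 and S5-C8. C7-C8 drops to a single bond, and C6-N2, triple on the left, is double on the right. No pair of atoms bonded on the left is parted on the right. C7 is a stereocentre in the product, with a methyl group, one hydrogen, C6 and C8 as its four substituents. All energies are electronic energies in the gas phase; by reaction energy is meant the difference between the separate, relaxed molecules of the two sides; the two levels differ in how the energy is computed, not in the structures: the geometries are those of B3LYP-D3(BJ)/def2-SVP. For this step the calculation gives a reaction energy of -43.1 kcal/mol at B3LYP-D3(BJ)/def2-SVP and of -39.6 kcal/mol at B3LYP-D3(BJ)/def2-TZVP; that is a shift of +3.5 kcal/mol. In this class, with 792 steps counted, the same change of level shifts the reaction energy by +3.6 kcal/mol in the median, by +2.7 kcal/mol to +4.7 kcal/mol in eight of ten; this step, one of those counted, lies inside that span. Given a further step of the class, the reaction energy at B3LYP-D3(BJ)/def2-TZVP is estimated as the one at B3LYP-D3(BJ)/def2-SVP plus 3.6 kcal/mol, allowing 1.1 kcal/mol (how far that span reaches from its median); the margin is on the shift between the two levels alone, not on how accurate either level is. On this step: -43.1 kcal/mol plus 3.6 kcal/mol gives -39.5 kcal/mol; the calculation at B3LYP-D3(BJ)/def2-TZVP has -39.6 kcal/mol, 0.1 kcal/mol away, inside the margin. On the same geometries the more reliable ωB97M-V/def2-TZVP gives this step a reaction energy of -49.8 kcal/mol.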